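How does the nitrogen in `CC(C)(C)/C=C/COC(=N)C(F)(F)F` get across to the carbon that carries the tert-butyl group, and how high is the climb on the way?

Good question, and the drawing is the place to begin, so let us read it slowly. With labels on the reacting atoms, the starting molecule is `CC(C)(C)/[CH:3]=[CH:7]/[CH2:8][O:1][C:5](C(F)(F)F)=[NH:6]`. C3 carries the tert-butyl group and is joined by a double bond to C7. C7 holds one hydrogen and is joined to C8, a methylene carbon. C8 carries O1. O1 is joined to C5, and C5 carries the trifluoromethyl group and a double bond to N6, which holds one hydrogen. So a chain of six atoms runs from N6 through C5, O1, C8 and C7 to C3.

Now the other side of the arrow. The product, `CC(C)(C)[C@@H:3]([CH:7]=[CH2:8])[NH:6][C:5](C(F)(F)F)=[O:1]`, has N6 on C3. C5 carries O1 as a carbonyl oxygen, and C7 and C8 make up a vinyl group on C3. Comparing the two drawings gives the list of changes. N6-C3 forms and O1-C8 breaks. C5-O1 rises to a double bond, and N6-C5 drops to a single bond. C8-C7 rises to a double bond, and C7-C3 drops to a single bond.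

The step drawn here, read from left to right, is a [3,3]-sigmatropic rearrangement of an allylic imidate to an amide (the Overman type).

At the transition state the reacting atoms form a ring of six atoms, in a chair.

Before any number, here is what a forecaster expected from the structures alone. The forecaster reasoned that the trifluoromethyl group would pull electron density from C5 and leave N6 a weaker nucleophile. It reasoned that the tert-butyl group on C3 should slow the attack at that carbon somewhat. The forecaster concluded that both effects would push the barrier upward. The forecaster argued that O1-C8 should change before N6-C3. It reasoned that O1-C8 would be weak and polarized toward an amide-like leaving group, and that N6-C3 would be long and made by a weak nucleophile. The forecaster judged that the transition state should be central. The forecaster expected one stage, with a single transition state and no intermediate.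

Now let us walk the path from the reactant end. The two bonds to watch are N6-C3 and O1-C8. For everything that comes, the level is B3LYP-D3(BJ)/def2-SVP in the gas phase and the energies are given in electronic energy, unless something else is named; a barrier is counted from the minimum at the reactant end of the path. As for the bonds, the charges are IAO charges and the bond orders are of Wiberg's kind, in the IAO basis.

Take a point near the start of the stretch, and look at the gap from N6 to C3 and at the bond from O1 to C8. 2% into the stretch of the path in which the bonds change, the electronic energy at B3LYP-D3(BJ)/def2-SVP in the gas phase stands at 17.6 kcal/mol above the minimum at the reactant end of the path; N6-C3 is 2.56 Å long (bond order 0.04), O1-C8 is 1.52 Å long (0.82).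

Next comes the question of where the top of the climb stands. The transition state lies at 42% of the stretch of the path in which the bonds change. Its height is a barrier of 29.9 kcal/mol in electronic energy above the minimum at the reactant end of the path at B3LYP-D3(BJ)/def2-SVP in the gas phase. The same climb comes out as a barrier of 35.0 kcal/mol in electronic energy above the minimum at the reactant end of the path at ωB97M-V/def2-TZVP//B3LYP-D3(BJ)/def2-SVP in the gas phase. For the height, the blind forecast of 29.0 kcal/mol for the barrier in electronic energy above the minimum at the reactant end of the path at B3LYP-D3(BJ)/def2-SVP in the gas phase lies 0.9 kcal/mol under the calculated value and counts as a hit. The blind forecast that the transition state would be central holds: judged by how far the bond changes have come, the transition state is central.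

Do the two bonds change together, or one after the other? Compare the place on the path where each one passes the middle of its change. O1-C8 reaches half of its change at 34% of the stretch of the path in which the bonds change. N6-C3 reaches half of its change at 59% of that stretch. At the top itself, O1-C8 is further along than N6-C3 at the transition state. On the sequence, the blind forecast that O1-C8 would change before N6-C3 along the path holds: along the path O1-C8 changes before N6-C3. The forecast that the path would run in one stage holds: along the path the bonds change in one stage.

Now look at the same two bonds once more, on the far side of the top. 49% into the stretch of the path in which the bonds change, the electronic energy at B3LYP-D3(BJ)/def2-SVP in the gas phase stands at 29.5 kcal/mol above the minimum at the reactant end of the path; N6-C3 is 2.19 Å long (bond order 0.35), O1-C8 is 2.10 Å long (0.26). The point at 49% of that stretch is not the path's end: its energy stands 45.1 kcal/mol above the minimum at the product end of the path. The calculation finds a reaction energy of -15.6 kcal/mol in electronic energy between the minima at the two ends of the path at B3LYP-D3(BJ)/def2-SVP in the gas phase.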